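What is the barrier of the step `N#Cc1cccc(-c2ccc(-[c:3]3[n:7][s:4][c:1](=O)[o:6]3)o2)c1>>N#Cc1cccc(-c2ccc([C:3]#[N+:7][S-:4])o2)c1.O=[C:1]=[O:6]`, and what does its transition state look like? The forecaster saw the structures, the bonds that change, the level and the medium; it saw no number of the calculation.

The drawing shows a five-membered ring that runs C3, N7, S4, C1, O6 and back to C3. C1 carries a carbonyl oxygen outside the ring. C3 carries a furan ring, and the furan ring bears a phenyl ring with a cyano group, which stands unchanged on both sides of the arrow. Two ring bonds break, C3-O6 and S4-C1. Read from the drawing, C3 keeps N7 and the furan ring, and C1 keeps O6 and the carbonyl oxygen. On the right, C3 and N7 are drawn with a triple bond, N7 with a positive formal charge and S4 with a negative one, while C1 and its two oxygens make up carbon dioxide. As drawn, from left to right, this step is a loss of carbon dioxide from a 1,3,4-oxathiazol-2-one to a nitrile sulfide.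

The forecaster reasoned that the barrier would depend on how much of the ring must be unmade before the products stabilise themselves. The forecaster thought that sulfur would hold a negative charge comfortably. S4-C1 should therefore be considerably more stretched at the transition state than C3-O6. The forecaster judged C3-O6 to be a short, strong bond. It reasoned that the oxygen end would wait until nitrogen had taken up the charge. The furan ring on C3 should spread out the separated charge of the nitrile sulfide and lower the barrier a little. The forecaster assumed that the products would lie above the reactant in electronic energy. It argued that the bond extensions should remain moderate. It argued that thermal fragmentation of such rings would need strong heating. The forecaster concluded that the barrier could be named as a single figure, with one length for each breaking bond and a central transition state.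

Now the calculation. The level is ωB97M-V/def2-TZVP//B3LYP-D3(BJ)/def2-SVP in the gas phase and the energies are given in electronic energy with zero-point energy, unless something else is named; a barrier is counted from the reactant at its lowest located minimum. The energy balance of the step is a reaction energy of 19.8 kcal/mol in electronic energy with zero-point energy between the separate, relaxed molecules of the two sides at ωB97M-V/def2-TZVP//B3LYP-D3(BJ)/def2-SVP in the gas phase. The climb itself comes out as a barrier in electronic energy with zero-point energy above the reactant at its lowest located minimum at ωB97M-V/def2-TZVP//B3LYP-D3(BJ)/def2-SVP in the gas phase that comes to 41.9 kcal/mol. The blind forecast of 32.0 kcal/mol for the barrier in electronic energy with zero-point energy above the reactant at its lowest located minimum at ωB97M-V/def2-TZVP//B3LYP-D3(BJ)/def2-SVP in the gas phase came out 9.9 kcal/mol too low. The path runs in one stage.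

The geometry comes next. Start with the carbon-oxygen ring bond, where the optimised structures have a C3-O6 distance of 1.37 Å at the reactant end of the path and a C3-O6 distance of 2.02 Å at the transition state. The forecast of 1.90 Å for C3-O6 came out 0.12 Å too short, which counts as a hit. For the sulfur-carbon ring bond the computed structures have an S4-C1 distance of 1.80 Å at the reactant end of the path and an S4-C1 distance of 2.23 Å at the transition state. The forecast of 2.30 Å for S4-C1 came out 0.07 Å too long, which counts as a hit.

The electrons give the second view of the same saddle point. The bond orders are of Wiberg's kind, in the IAO basis and the charges are IAO charges, at B3LYP-D3(BJ)/def2-SVP. The two breaking bonds stand at a bond order of 0.28 for C3-O6 at the transition state and a bond order of 0.50 for S4-C1. Two further ring bonds carry a bond order of 2.19 for C3-N7 and a bond order of 1.55 for C1-O6.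

The charges follow, each pair running from the reactant end to the saddle point. The sulfur atom carries 0.36 e on S4 at the reactant end of the path and 0.11 e on S4 at the transition state. The ring carbon of the carbonyl group carries 0.37 e on C1 at the reactant end of the path and 0.52 e on C1 at the transition state. The ring oxygen carries -0.30 e on O6 at the reactant end of the path and -0.42 e on O6 at the transition state.

How far have the two breaking bonds come? C3-O6 stands at 73% of its change in bond order, and S4-C1 stands at 52% of its change in bond order. C3-O6 is further along than S4-C1 at the transition state. The forecast that S4-C1 would be the more stretched bond and that the oxygen end would wait does not hold. The two breaking bonds have made 62% of their change in bond order on average at the transition state. The blind forecast that the transition state would be central does not hold: the transition state is late.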